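`Br[C:8]#[N+:9][O-:2].Cc1cccc(/[CH:5]=[N:4]/C)c1`

Bromine sits on C8 and a methyl group on N4, while C5 carries one hydrogen and a phenyl ring with a methyl group in the meta position, in the reaction as drawn: `Br[C:8]#[N+:9][O-:2].Cc1cccc(/[CH:5]=[N:4]/C)c1>>Cc1cccc([C@@H:5]2[O:2][N:9]=[C:8](Br)[N:4]2C)c1`.

The step drawn here, read from left to right, is a 1,3-dipolar cycloaddition of a nitrile oxide to an imine.

What is each molecule? The nitrile oxide `[O-:2][N+:9]#[C:8]Br` is an unbranched chain of bromine, C8, N9 and O2. C8 and N9 are joined by a triple bond, N9 carries a formal positive charge, and O2, bonded to N9 alone, carries a formal negative charge. The imine `C/[N:4]=[CH:5]/c1cccc(C)c1` is neutral, with a double bond joining N4 and C5.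

Which atoms of the two molecules become bonded? Two bonds form. C8-N4 is a new bond between the carbon bearing bromine and the imine nitrogen. O2-C5 is a new bond between the negatively charged oxygen and the imine carbon. At the saddle point the reacting atoms form a ring of five atoms.

What becomes of the multiple bonds? N4-C5 drops to a single bond. C8-N9, drawn triple in the nitrile oxide, is drawn double in the product.

What is new in the product? The product `Cc1cccc([C@@H:5]2[O:2][N:9]=[C:8](Br)[N:4]2C)c1` is a neutral ring made up of C5, O2, N9, C8 and N4. C8 now bears bromine, N4 and a double bond to N9. N4 bears its methyl group and two ring carbons. C5 is a stereocentre, bearing O2, N4, hydrogen and the substituted phenyl ring.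

B3LYP-D3(BJ)/def2-SVP, gas phase, for energies, geometries and harmonic frequencies alike; in this class two molecules meet at the saddle point, and both barriers count from the separated molecules.

Zero-point energy is what a molecule's vibrations keep at absolute zero; a barrier takes in its change from starting point to saddle point.

3.6 kcal/mol in electronic energy, 4.0 kcal/mol with zero-point energy: a correction of +0.4 kcal/mol.

In the 57 reactions counted for this class the median correction is +0.8 kcal/mol, four in five from +0.5 kcal/mol to +1.4 kcal/mol.

Among these reactions a correction of +0.8 kcal/mol brought the electronic barrier to the one with zero-point energy, within a margin of 0.6 kcal/mol, in at least four cases in five.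

This reaction's own sum, 4.4 kcal/mol, misses the computed 4.0 kcal/mol by 0.4 kcal/mol: inside the margin.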